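`CC[NH:5][NH:9][CH:1](N)[CH3:3]`

An ethyl group and the hydrogen H5 sit on N5, one hydrogen sits on N9, and an amino group, one hydrogen and the methyl carbon C3 sit on C1, the carbon bonded to N9, in the open-chain hydrazine that starts the reaction `CC[NH:5][NH:9][CH:1](N)[CH3:3]>>CC/[N:5]=[NH+:9]\[CH-:1]N.[CH4:3]`. Sorted by what happens to the bonds, this step stands with steps that start from one molecule, from a public data set, recomputed alike, in which likewise a carbon-hydrogen bond forms, a carbon-carbon bond breaks, a hydrogen-nitrogen bond breaks and a nitrogen-nitrogen single bond becomes a double bond. For the class it counts which bonds change and which of them share an atom, nothing else in the molecule; no member has more than 10 non-hydrogen atoms. The reactant carries no formal charge. C1 and N5 are linked through N9, and the step takes one atom from each: C1-C3 breaks at C1 and N5-H5 breaks at N5. C3 and H5 meet in the new bond C3-H5, which gives methane, `[CH4:3]`. Between the two sites, N9-N5 rises to a double bond. At the saddle point the reacting atoms C1, C3, H5, N5 and N9 form a ring of five atoms. The other product, `CC/[N:5]=[NH+:9]\[CH-:1]N`, is new in that double bond: N5 now bears the ethyl group and no hydrogen, N9 bears one hydrogen and a formal positive charge, and C1 bears one hydrogen, the amino group and a formal negative charge. Barriers from the minimum at the reactant end of the path, in electronic energy, in the gas phase, on geometries optimised at B3LYP-D3(BJ)/def2-SVP. This step's barrier is 57.8 kcal/mol at B3LYP-D3(BJ)/def2-SVP and 65.3 kcal/mol at ωB97M-V/def2-TZVP: it moves by +7.5 kcal/mol. For that change the class's median is +7.3 kcal/mol over 57 steps computed alike; eight of ten lie between +5.9 kcal/mol and +8.8 kcal/mol; this step lies inside that span. Take the barrier at B3LYP-D3(BJ)/def2-SVP of a next step computed alike and add the median of its class; the barrier at ωB97M-V/def2-TZVP should lie within 1.5 kcal/mol of that: in the class itself that held for eight of ten or more of the steps. This step's own barriers, 57.8 kcal/mol at B3LYP-D3(BJ)/def2-SVP and 65.3 kcal/mol at ωB97M-V/def2-TZVP, differ by 7.5 kcal/mol; once the median is added the distance is 0.2 kcal/mol (the sum: 65.1 kcal/mol): within the allowance. The 57 steps counted include this step.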